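`C=C[N:8]=[N+:4]=[N-:1].CC(C)OC[C:2]#[CH:5]`

Two bonds have to be made: N8-C2 and N1-C5. Nothing has to break outright. I write the step down so that I can read it atom by atom: `C=C[N:8]=[N+:4]=[N-:1].CC(C)OC[C:2]#[CH:5]>>C=C[n:8]1[n:4][n:1][cH:5][c:2]1COC(C)C`.

I start on the left. N8 carries the vinyl group and is joined to N4, and N4 is joined to N1. N4 bears the formal plus charge, N1 the formal minus charge. As drawn, N4-N1 is a double bond.

Now the other partner. C2 and C5 are the two carbons of the triple bond C2-C5. C5 carries the one hydrogen. C2 carries the methylene that leads through oxygen to the isopropyl group. So the nitrogen with the vinyl group, N8, goes to the carbon with the side chain, C2. The nitrogen at the far end of the azide, N1, goes to the carbon with the hydrogen, C5.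

On the right, the product holds a five-membered ring. I walk round it by labels: N8, N4, N1, C5, C2, and back to N8. The vinyl group stays on N8 and the side chain stays on C2, so the two substituents stand on neighbouring ring atoms.

As drawn, from left to right, this step is a 1,3-dipolar cycloaddition of an azide to an alkyne.

I follow the path now, from the reactant end onward. Where does the transition state lie? 30% of the stretch of the path in which the bonds change lies before the transition state.

I fix the convention for energies here: unless the sentence names something else, read every energy as electronic energy at B3LYP-D3(BJ)/def2-SVP in the gas phase and every barrier as measured from the complex of the two partners. For the bonds, by bond order is meant the Wiberg bond order in the IAO basis.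

I look at N8 and C2, then at N1 and C5. Once 30% of the stretch of the path in which the bonds change lies behind, the electronic energy at B3LYP-D3(BJ)/def2-SVP in the gas phase has come to 16.4 kcal/mol above the complex of the two partners; N8-C2 measures 2.22 Å (bond order 0.25), N1-C5 measures 2.14 Å (0.32).

How high is the climb? The calculation gives a barrier that comes to 16.4 kcal/mol above the complex of the two partners, in electronic energy at B3LYP-D3(BJ)/def2-SVP in the gas phase. Beside it stands a barrier that comes to 21.6 kcal/mol above the complex of the two partners, in electronic energy at ωB97M-V/def2-TZVP//B3LYP-D3(BJ)/def2-SVP in the gas phase.

How far have the two forming bonds come at the transition state? At the transition state the two forming bonds stand, on average, at 22% of their change in bond order; under 40% counts as early and over 60% as late, so it is early; the per cent of the stretch measures something else, the place on the way. Along the path the bonds change in one stage.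

I go on along the path and keep my eyes on N8-C2 and N1-C5. Once 98% of the stretch of the path in which the bonds change lies behind, the electronic energy at B3LYP-D3(BJ)/def2-SVP in the gas phase has come to 55.2 kcal/mol below the complex of the two partners; N8-C2 measures 1.50 Å (bond order 1.12), N1-C5 measures 1.39 Å (1.27). The path goes on beyond the point at 98% of that stretch: the energy there is still 13.6 kcal/mol above the minimum at the product end of the path. The whole step carries a reaction energy of -68.8 kcal/mol between the minima at the two ends of the path, in electronic energy at B3LYP-D3(BJ)/def2-SVP in the gas phase.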